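The bonds to be made and broken can be read off this drawing, by atom label: `O=[c:7]1[o:4][n:8][c:3](-[c:6]2ccc(-c3ncco3)nc2)[o:1]1>>O=[C:7]=[O:4].c1coc(-c2cc[c:6]([N:8]=[C:3]=[O:1])cn2)n1`. C6-N8 forms and C6-C3 breaks, which moves the pyridine ring from C3 over to N8. N8-O4 and C7-O1 break as well, and the five-membered ring of the starting material comes apart into two molecules. That ring runs C7, O4, N8, C3, O1 and back to C7. C7 lies between the two ring oxygens and carries a carbonyl oxygen outside the ring. N8 stands next to O4 and has no group of its own. C3 lies between N8 and O1 and bears the pyridine ring through C6. C6 is a pyridine carbon whose two ring neighbours carry hydrogen; counted from the pyridine nitrogen, it is position three. At position six, next to that nitrogen, sits an oxazole ring, joined through the carbon between its own oxygen and nitrogen. One product is carbon dioxide, in which O4-C7 rises to a double bond and C7 bears O4 and the old carbonyl oxygen. The other is an isocyanate: C6 now bears N8, and C3-O1 rises to a double bond, with C3 standing between N8 and O1.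

50 reactions that we have computed ourselves make up a card (a summary in numbers, counted over reactions of one class) of this reaction's class: each is, as drawn, a loss of carbon dioxide from a dioxazolone to an isocyanate (the Lossen type); these reactions all start from a 1,4,2-dioxazol-5-one whose position 3 bears a pyridin-3-yl ring with a group at its own position 6. The level is ωB97M-V/def2-TZVP//B3LYP-D3(BJ)/def2-SVP in the gas phase, the energies are electronic, and a barrier counts from the minimum at the reactant end of the path. The card's barriers: median 44.5 kcal/mol; eight in ten from 44.1 kcal/mol to 45.0 kcal/mol. As an estimate for a member left out, the median of the others has a mean absolute error of 0.3 kcal/mol; for 100% of the members it lies within two kcal/mol. Without this reaction in the count the card's median, its estimate, is 44.5 kcal/mol. Computed for this reaction itself, the barrier is 44.5 kcal/mol. Among the card's barriers this one lies inside the span that holds eight of ten. The estimate meets the calculated barrier to the tenth; the card's mean error is 0.3 kcal/mol. At the saddle point, eight of ten of the card's reactions show C6-N8 at 2.13 Å to 2.16 Å; estimate 2.15 Å, calculation 2.15 Å; eight of ten of the card's reactions show C6-C3 at 1.52 Å to 1.53 Å; estimate 1.52 Å, calculation 1.52 Å; eight of ten of the card's reactions show N8-O4 at 1.91 Å to 1.95 Å; estimate 1.93 Å, calculation 1.93 Å; eight of ten of the card's reactions show C7-O1 at 2.06 Å to 2.20 Å; estimate 2.13 Å, calculation 2.14 Å.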